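We put the step on the board as drawn: `CC(=O)[N-:8][N+:4](C)=[CH2:2].C/[CH:9]=[CH:3]\OC(F)(F)F>>CC(=O)[N:8]1[N:4](C)[CH2:2][C@@H:3](OC(F)(F)F)[C@H:9]1C`. Now we read the groups on the reacting atoms. N8 carries an acetyl group and a formal negative charge. N4 carries a methyl group and a formal positive charge, and C2 is a methylene end double-bonded to N4. On the alkene, C3 carries the trifluoromethoxy group and C9 carries a methyl group, and these two groups stand cis. C2-C3 and N8-C9 are the bonds that form. C2-N4 drops to a single bond, and C3-C9 drops to a single bond. The product holds a five-membered ring with both nitrogens in it. As drawn, from left to right, this step is a 1,3-dipolar cycloaddition of an azomethine imine to an alkene.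

The forecaster reasoned that the acetyl group on N8 delocalizes the negative charge and makes the dipole less reactive. It thought that the two substituted alkene carbons encumber the approach. The forecaster expected a barrier above that of a terminal alkene. The forecaster reasoned that trading a carbon-carbon pi bond and a carbon-nitrogen pi bond for two sigma bonds should be strongly favorable. It thought that lost amide-type delocalization and eclipsing on the new ring would cut into this. The forecaster expected a clearly exothermic step.

For the numbers on our board, energies are given in electronic energy at ωB97M-V/def2-TZVP//B3LYP-D3(BJ)/def2-SVP in the gas phase and a barrier is counted from the separated molecules, unless something else is named. The calculation places a barrier of 12.3 kcal/mol at ωB97M-V/def2-TZVP//B3LYP-D3(BJ)/def2-SVP in the gas phase, in electronic energy, above the separated molecules on this step. As for the climb, the blind forecast of 18.0 kcal/mol for the barrier in electronic energy above the separated molecules at ωB97M-V/def2-TZVP//B3LYP-D3(BJ)/def2-SVP in the gas phase proved 5.7 kcal/mol too high.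

Now we change the kind of energy, one term at a time. Zero-point energy is the vibrational energy that a molecule keeps even at absolute zero. With that term included, we write a barrier of 13.4 kcal/mol at ωB97M-V/def2-TZVP//B3LYP-D3(BJ)/def2-SVP in the gas phase, in electronic energy with zero-point energy, above the separated molecules. Enthalpy brings us to a barrier of 12.9 kcal/mol at ωB97M-V/def2-TZVP//B3LYP-D3(BJ)/def2-SVP in the gas phase, in enthalpy, above the separated molecules. Moving on to free energy, we have a barrier of 27.2 kcal/mol at ωB97M-V/def2-TZVP//B3LYP-D3(BJ)/def2-SVP in the gas phase, in free energy (harmonic, 1 atm), above the separated molecules. Treating the low modes after Grimme, we arrive at a barrier of 27.7 kcal/mol at ωB97M-V/def2-TZVP//B3LYP-D3(BJ)/def2-SVP in the gas phase, in free energy (low modes after Grimme, 1 atm), above the separated molecules. Changing the standard state, we write a barrier of 25.3 kcal/mol at ωB97M-V/def2-TZVP//B3LYP-D3(BJ)/def2-SVP in the gas phase, in free energy (harmonic, 1 M), above the separated molecules. The same change with the Grimme treatment leaves us with a barrier of 25.9 kcal/mol at ωB97M-V/def2-TZVP//B3LYP-D3(BJ)/def2-SVP in the gas phase, in free energy (low modes after Grimme, 1 M), above the separated molecules.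

Next we keep the geometries and change the level. Level after level on the same structures (the saddle point and the minima on both sides, from B3LYP-D3(BJ)/def2-SVP), the barrier in electronic energy above the separated molecules in the gas phase reads 7.5 kcal/mol at B3LYP-D3(BJ)/def2-SVP, 12.1 kcal/mol at B3LYP-D3(BJ)/def2-TZVP, 10.5 kcal/mol at M06-2X/6-311+G(d,p), 13.3 kcal/mol at M06-2X/def2-TZVP and 12.3 kcal/mol at ωB97M-V/def2-TZVP. We set each one against the level of the geometry. First, going from B3LYP-D3(BJ)/def2-SVP to B3LYP-D3(BJ)/def2-TZVP//B3LYP-D3(BJ)/def2-SVP, in electronic energy in the gas phase, raises the barrier, counted from the separated molecules, by 4.6 kcal/mol. Then, going from B3LYP-D3(BJ)/def2-SVP to M06-2X/6-311+G(d,p)//B3LYP-D3(BJ)/def2-SVP, in electronic energy in the gas phase, raises the barrier, counted from the separated molecules, by 3.0 kcal/mol. And next, going from B3LYP-D3(BJ)/def2-SVP to M06-2X/def2-TZVP//B3LYP-D3(BJ)/def2-SVP, in electronic energy in the gas phase, raises the barrier, counted from the separated molecules, by 5.8 kcal/mol.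

We bring in the medium last, one continuum model after another. At B3LYP-D3(BJ)/def2-SVP, in electronic energy, a conductor-like polarizable continuum model of toluene in place of the gas phase raises the barrier, counted from the separated molecules, by 1.1 kcal/mol. Next, at B3LYP-D3(BJ)/def2-SVP, in electronic energy, the SMD (solvation model based on density) continuum model of toluene in place of the gas phase moves the barrier, counted from the separated molecules, by 0.8 kcal/mol: the two values count as about the same. Then, at B3LYP-D3(BJ)/def2-SVP, in electronic energy, a conductor-like polarizable continuum model of acetonitrile in place of the gas phase raises the barrier, counted from the separated molecules, by 2.2 kcal/mol. And finally, at B3LYP-D3(BJ)/def2-SVP, in electronic energy, the SMD (solvation model based on density) continuum model of acetonitrile in place of the gas phase raises the barrier, counted from the separated molecules, by 1.4 kcal/mol.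

So where does the step lead? The path ends with a -33.0 kcal/mol reaction energy at B3LYP-D3(BJ)/def2-SVP in the gas phase, in electronic energy, between the minima at the two ends of the path. We also write down a -37.2 kcal/mol reaction energy at ωB97M-V/def2-TZVP//B3LYP-D3(BJ)/def2-SVP in the gas phase, in electronic energy, between the minima at the two ends of the path. The calculation adds a -46.8 kcal/mol reaction energy at ωB97M-V/def2-TZVP//B3LYP-D3(BJ)/def2-SVP in the gas phase, in electronic energy, between the separate, relaxed molecules of the two sides. The blind forecast of -30.0 kcal/mol for the reaction energy in electronic energy between the separate, relaxed molecules of the two sides at ωB97M-V/def2-TZVP//B3LYP-D3(BJ)/def2-SVP in the gas phase proved 16.8 kcal/mol too high.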